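Read from the structures as drawn, chlorine is the one substituent on the diene `Cl[C:6]([CH:1]=[CH2:5])=[CH2:9]`. It sits on the inner carbon C6, which carries a double bond to the methylene end C9 and a single bond to C1. C1 bears one hydrogen and is doubly bonded to the second methylene end, C5. The other molecule, `O=C/[CH:4]=[CH:3]/C(F)(F)F`, is an unsaturated aldehyde with a trifluoromethyl group at the far end of its carbon-carbon double bond. The formyl group stands on C4 and the trifluoromethyl group on C3, on opposite sides of that double bond, and each of these two carbons carries one hydrogen. The new bond C5-C3 forms between a methylene end of the diene and the carbon bearing the trifluoromethyl group. The new bond C9-C4 forms between the other methylene end and the carbon bearing the formyl group. C1-C6 rises to a double bond. C5-C1 drops to a single bond, C6-C9 drops to a single bond, and C3-C4 drops to a single bond. At the transition state, which is endo and has the formyl group s-cis to the C3-C4 double bond, the reacting atoms form a ring of six atoms. The product `O=C[C@H:4]1[CH2:9][C:6](Cl)=[CH:1][CH2:5][C@@H:3]1C(F)(F)F` is a chlorinated cyclohexene whose ring runs C4, C9, C6, C1, C5, C3 and back to C4. Chlorine stays on C6, now a ring alkene carbon doubly bonded to C1, and C9 and C5 are ring methylene groups. The formyl group ends up on C4, with C9 lying between C4 and C6. The trifluoromethyl group ends up on the neighbouring ring carbon C3, which is bonded to C5 and stands across the ring from C6. Both C3 and C4 are drawn as stereocentres.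

As drawn, this reaction is a Diels-Alder reaction; a card of that class is counted over 49 such reactions that we have computed ourselves, each with a path that joins its two ends; all of them are computed here along the path that puts the dienophile's carbonyl, cyano or nitro group endo (under the diene, towards its two inner carbons) and places the carbon that bears it 1,3 to the diene's substituted carbon on the new ring, and pair a 2-substituted open-chain diene with an (E)-1,2-disubstituted alkene. A barrier counts from the separated molecules; all energies are electronic, at ωB97M-V/def2-TZVP//B3LYP-D3(BJ)/def2-SVP in the gas phase. From 15.5 kcal/mol to 25.4 kcal/mol run the middle eight tenths of the card's barriers; the median of all is 19.3 kcal/mol. With each member left out in turn, the median of the others misses its barrier by 3.1 kcal/mol on the mean and comes within two kcal/mol for 37% of them. For this reaction the estimate, the median of the other members, is 19.3 kcal/mol. Its calculated barrier is 14.3 kcal/mol. Against the card's middle eight tenths this barrier lies under the span's lower end. The estimate missed by 5.0 kcal/mol, too high; that is larger than the card's mean error of 3.1 kcal/mol. At the saddle point, for C5-C3 eight of ten of the card's reactions have 2.07 Å to 2.22 Å, the card estimates 2.15 Å, and the calculation gives 2.16 Å; for C9-C4 eight of ten of the card's reactions have 2.24 Å to 2.47 Å, the card estimates 2.32 Å, and the calculation gives 2.44 Å. As judged by how far its bonds have changed, the saddle point is early.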